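In `CC(=O)N(C)[C:3](=[CH2:1])[N-:8][N+:5]#[C:4]C>>CC(=O)N(C)[C:3]1=[N:8][N:5]=[C:4](C)[CH2:1]1`, the one bond to be made is C4-C1, and every other change alters the order of a bond between atoms that stay joined: C3-C1, N8-C3, C4-N5 and N8-N5. As drawn, from left to right, this step is a 1,5-electrocyclisation of an N-vinyl nitrile imine. The reactant `[CH2:1]=[C:3]([N-:8][N+:5]#[C:4]C)N(C)C(C)=O` is an open chain whose backbone runs from C1 through C3, N8 and N5 to C4, five atoms in all. C1 is a terminal methylene carbon, doubly bonded to C3. Besides C1 and N8, C3 bears an amide nitrogen, which in turn carries a methyl group and an acetyl group. That nitrogen lies outside the five-atom backbone, and the acetyl group is drawn alike on both sides of the arrow. N8 bears the formal negative charge and N5 the formal positive charge. N5 is joined to C4 by a triple bond, and C4 carries a methyl group. The two ends of the backbone are therefore C1 and C4, and the new bond C4-C1 links them. C3-C1 drops to a single bond, N8-C3 rises to a double bond, and C4-N5 is drawn as a double bond in the product. N8-N5 is drawn as a single bond on both sides of the arrow. The product `CC(=O)N(C)[C:3]1=[N:8][N:5]=[C:4](C)[CH2:1]1` is a neutral ring of five atoms, in which C1 is a methylene carbon between C3 and C4, C3 bears the amide nitrogen, and C4 bears its methyl group. Electronic energies in the gas phase, barriers from the reactant at its lowest located minimum; both levels on geometries from B3LYP-D3(BJ)/def2-SVP. From M06-2X/def2-TZVP to ωB97M-V/def2-TZVP this step's barrier goes from 17.9 kcal/mol to 14.6 kcal/mol: by -3.3 kcal/mol. Its class, 100 steps computed alike, has a median of -4.1 kcal/mol for that change, with eight of ten from -5.1 kcal/mol to -3.7 kcal/mol: this step lies over the upper end of that span. A next step of this class computed alike: its barrier at M06-2X/def2-TZVP plus the class's median, give or take 1.0 kcal/mol, is what to expect at ωB97M-V/def2-TZVP: it held in eight of ten or more of these steps. This step's own sum, 13.8 kcal/mol, misses its barrier at ωB97M-V/def2-TZVP by 0.8 kcal/mol: within the allowance; the allowance is the longer of the span's two sides, so a step beyond the span's nearer end can still lie within the allowance; without the median added the miss is 3.3 kcal/mol; this step is itself among the 100 steps counted.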